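Let us put the step on the board and read what sits on the reacting atoms: `CO[C:3](=[O:9])[N-:4][N+:1]#[C:7]c1cccc(C#N)c1>>CO[c:3]1[o:9][c:7](-c2cccc(C#N)c2)[n:1][n:4]1`. We start at C7. It carries a benzene ring, and that ring has a cyano group meta to C7. C7 is triple-bonded to N1, and N1 bears the formal plus charge. Next along the chain comes N4, which bears the formal minus charge. N4 is joined to C3, a carbonyl carbon. C3 holds a methoxy group and a double bond to O9. Tracing the atoms in order, we go from C7 through N1, N4 and C3 to O9, and in the reactant C7 and O9 are unbonded. On the right of the arrow stands a five-membered ring of two nitrogens, two carbons and one oxygen, with the methoxy group and the cyanophenyl ring as its substituents.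

The step drawn here, read from left to right, is a ring closure of an N-acyl nitrile imine to a 1,3,4-oxadiazole. The ring closes through the carbonyl oxygen of the alkoxycarbonyl group on nitrogen, not through that group's alkoxy oxygen.

One bond is drawn as new: C7-O9 forms. To follow it we need a measure, and here the bond orders are of Wiberg's kind, in the IAO basis. In the drawing, C3-O9 drops to a single bond, C7-N1 drops to a double bond and N4-C3 rises to a double bond. What we want now is the energy along the way, so we fix our convention on the board: unless something else is named, an energy here is an electronic energy at B3LYP-D3(BJ)/def2-SVP in the gas phase, and a barrier is counted from the minimum at the reactant end of the path. The path has a single stage.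

Where does the transition state lie? The transition state is reached at 33% of the stretch of the path in which the bonds change. The atoms to watch are C7 and O9. Once 33% of the stretch of the path in which the bonds change lies behind, the electronic energy at B3LYP-D3(BJ)/def2-SVP in the gas phase has come to 8.8 kcal/mol above the minimum at the reactant end of the path; C7-O9 measures 2.23 Å (bond order 0.23).

How high is the climb? The calculation gives an 8.8 kcal/mol barrier at B3LYP-D3(BJ)/def2-SVP in the gas phase, in electronic energy, above the minimum at the reactant end of the path. Beside it stands a 6.9 kcal/mol barrier at ωB97M-V/def2-TZVP//B3LYP-D3(BJ)/def2-SVP in the gas phase, in electronic energy, above the minimum at the reactant end of the path.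

How far has C7-O9 come in bond order at the transition state? At the transition state the forming bond stands at 19% of its change in bond order; under 40% counts as early and over 60% as late, so it is early; the per cent of the stretch measures something else, the place on the way.

Where does C7-O9 pass the middle of its change? C7-O9 reaches half of its change at 61% of the stretch of the path in which the bonds change.

Now we read C7 and O9 once more. Once 98% of the stretch of the path in which the bonds change lies behind, the electronic energy at B3LYP-D3(BJ)/def2-SVP in the gas phase has come to 16.5 kcal/mol below the minimum at the reactant end of the path; C7-O9 measures 1.46 Å (bond order 0.97). From the point at 98% of that stretch the energy has 9.0 kcal/mol yet to fall to the minimum at the product end of the path. For the step, the computed figure is a -25.5 kcal/mol reaction energy at B3LYP-D3(BJ)/def2-SVP in the gas phase, in electronic energy, between the minima at the two ends of the path. This step's reaction energy is better taken from ωB97M-V/def2-TZVP, which on the same geometries gives -34.7 kcal/mol.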